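Let us start with what the forecaster has on the board, and what it lacks. It has the two drawn molecules, the product, the list of bonds that change, and the question asked. It has no energy, no length and no optimised geometry. We can draw the same thing here: partner A is `[H]/N=[CH:9]\[N:7](C)[OH:5]`, which bears H5, O5, N7 and C9, and partner B is `[CH2:4]=[CH2:8]`, which bears C4 and C8. The whole step, with its labels, is `[CH2:4]=[CH2:8].[H]/N=[CH:9]\[N:7](C)[OH:5]>>[H]/N=[CH:9]\[N+:7](C)([O-:5])[CH2:8][CH3:4]`. In the drawing N7 carries a methyl group, the hydroxyl oxygen O5 and the carbon C9, which is doubly bonded to an imine nitrogen. On the way to the product N7-C8 forms, H5-C4 forms and O5-H5 breaks. What remains is a nitrogen with four substituents and a formal positive charge, next to an oxygen with a formal negative charge, and an ethyl group where the alkene was.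

Now the reasoning from the structures alone. The forecaster pictured the hydrogen passing to one alkene carbon while the nitrogen bonds to the other, all within one cyclic array. The forecaster reasoned that the neighbouring imine carbon draws on the lone pair of the nitrogen, so that the nitrogen should be a weaker nucleophile than in a plain dialkyl analogue. It reasoned further that the alkene is unpolarised and that charge separation would have to build up toward the product, and it expected both to add to the barrier. Against that, the forecaster thought that the amidine unit could steady the growing positive charge somewhat, so the step should stay feasible; that premise is probably mistaken, as N7 uses its lone pair for the new bond and cannot spread its charge into the electron-withdrawing imine. For the geometry, the forecaster expected the nitrogen-carbon contact to be stretched beyond a full bond yet already overlapping. The hydrogen should sit roughly midway between oxygen and carbon. With both fronts only partly made, the forecaster expected a central transition state.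

We turn to the calculation, and we begin with the geometry of the saddle point. There is one saddle point to look at, and the path has a single stage. It carries a single imaginary frequency of 849i cm-1. For the heavy-atom contact the optimised structure has N7-C8 at 2.14 Å at the transition state, to be set beside N7-C8 at 1.52 Å at the product end of the path. On that distance, the blind forecast of 2.05 Å for N7-C8 at the transition state was 0.09 Å too short, which counts as a hit. Next we ask where the hydrogen is. It starts with O5-H5 at 0.98 Å at the reactant end of the path, and at the saddle point we find O5-H5 at 1.34 Å at the transition state and H5-C4 at 1.29 Å. The forecast of 1.45 Å for H5-C4 was 0.16 Å too long.

What moves in the imaginary mode? Here of the stretching of the three forming and breaking bonds in the imaginary mode, O5-H5 makes up 57%, and of the stretching of the three forming and breaking bonds in the imaginary mode, H5-C4 makes up 41%. For the third bond, of the stretching of the three forming and breaking bonds in the imaginary mode, N7-C8 makes up 2%.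

Before we speak of how far each bond has come, a word on the bookkeeping: the charges are IAO charges and the bond orders are of Wiberg's kind, in the IAO basis, at B3LYP-D3(BJ)/def2-SVP. With that settled, N7-C8 stands at 39% of its change in bond order at the transition state. For the two bonds to the hydrogen, H5-C4 stands at 55% of its change in bond order, while O5-H5 stands at 57% of its change in bond order. The calculation also says that O5-H5 and H5-C4 are about equally far along at the transition state. Over all of them, the three forming and breaking bonds have made 50% of their change in bond order on average at the transition state, and the same analysis yields a synchronicity of 0.89 at the transition state. As to where the saddle point lies on the path, the blind forecast that the transition state would be central holds: the transition state is central.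

A look at the electrons, then the energy. Between the fragments, partner A has given up 0.06 e of charge at the transition state. In the frontier orbitals, the gap from the HOMO of partner A to the LUMO of partner B at B3LYP-D3(BJ)/def2-SVP, 6.6 eV, is smaller than the gap from the HOMO of partner B to the LUMO of partner A at B3LYP-D3(BJ)/def2-SVP, 8.1 eV.

For the energies we fix the convention once: unless something else is named, an energy here is an electronic energy at ωB97M-V/def2-TZVP on geometries from B3LYP-D3(BJ)/def2-SVP in the gas phase, and a barrier is counted from the complex of the two partners. The two ends of the path are separated by a -1.1 kcal/mol reaction energy in electronic energy between the minima at the two ends of the path at ωB97M-V/def2-TZVP//B3LYP-D3(BJ)/def2-SVP in the gas phase. Splitting the saddle point into its fragments, the electronic distortion energy of partner B at B3LYP-D3(BJ)/def2-SVP in the gas phase, 12.9 kcal/mol, is smaller than that of partner A, 40.6 kcal/mol. Set against these two costs is an electronic interaction energy of -39.7 kcal/mol between the two distorted partners at the transition state at B3LYP-D3(BJ)/def2-SVP in the gas phase. Finally the height of the climb, which comes out as a barrier of 26.9 kcal/mol in electronic energy above the complex of the two partners at ωB97M-V/def2-TZVP//B3LYP-D3(BJ)/def2-SVP in the gas phase. Here the blind forecast of 32.0 kcal/mol for the barrier in electronic energy above the complex of the two partners at ωB97M-V/def2-TZVP//B3LYP-D3(BJ)/def2-SVP in the gas phase was 5.1 kcal/mol too high.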